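Notes to self on what "the barrier" of this step means. Start from the drawing: `CC(C)(C)O[C:3]([CH2:9][CH2:2][CH:8]=[CH2:1])=[CH2:6]>>CC(C)(C)O[C:3](=[CH2:9])[CH2:6][CH2:1][CH:8]=[CH2:2]`. The tert-butoxy group sits on C3, which carries the methylene C6 through a double bond and the methylene C9 through a single bond. C8 bears only hydrogen and stands between C1 and C2. Reading the two sides against each other, C1-C6 forms and C2-C9 breaks. C8-C2 rises to a double bond and C9-C3 rises to a double bond. C1-C8 drops to a single bond and C3-C6 drops to a single bond. The reacting atoms form a ring of six atoms at the saddle point, in the boat shape. Without labels, both sides are the same molecule, `C=CCCC(=C)OC(C)(C)C`.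

The forecaster reasoned that the oxygen lone pair on C3 should stabilise the cyclic six-electron array somewhat, so that the barrier should come out under that of an unsubstituted diene. It also reasoned that the boat would bring C3 and C8 close over one another in an antibonding way, so that the boat should cost extra compared with the chair. The forecaster concluded that a product identical to the reactant should leave no net reaction energy.

Convention before any energy: what follows is electronic energy at ωB97M-V/def2-TZVP on geometries from B3LYP-D3(BJ)/def2-SVP in the gas phase wherever nothing else is named, with each barrier counted from the reactant at its lowest located minimum. For the climb to the boat saddle point the calculation gives a barrier of 45.6 kcal/mol in electronic energy above the reactant at its lowest located minimum at ωB97M-V/def2-TZVP//B3LYP-D3(BJ)/def2-SVP in the gas phase. On the height, the blind forecast of 39.0 kcal/mol for the barrier in electronic energy above the reactant at its lowest located minimum at ωB97M-V/def2-TZVP//B3LYP-D3(BJ)/def2-SVP in the gas phase was 6.6 kcal/mol too low. The blind forecast of 0.0 kcal/mol for the reaction energy in electronic energy between the separate, relaxed molecules of the two sides at ωB97M-V/def2-TZVP//B3LYP-D3(BJ)/def2-SVP in the gas phase was exactly right, which counts as a hit.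

Now the kinds of energy, one by one. With vibrations at their ground level counted in, the same saddle point has a barrier of 44.4 kcal/mol in electronic energy with zero-point energy above the reactant at its lowest located minimum at ωB97M-V/def2-TZVP//B3LYP-D3(BJ)/def2-SVP in the gas phase. The thermal step on from there leads to a barrier of 43.8 kcal/mol in enthalpy above the reactant at its lowest located minimum at ωB97M-V/def2-TZVP//B3LYP-D3(BJ)/def2-SVP in the gas phase. The harmonic treatment yields a barrier of 45.5 kcal/mol in free energy (harmonic, 1 atm) above the reactant at its lowest located minimum at ωB97M-V/def2-TZVP//B3LYP-D3(BJ)/def2-SVP in the gas phase. In the treatment after Grimme, each vibration's entropy is placed between that of a harmonic oscillator and that of a free rotor, closer to the rotor the softer the vibration, while zero-point energy and enthalpy stay harmonic. Done that way, I get a barrier of 45.1 kcal/mol in free energy (low modes after Grimme, 1 atm) above the reactant at its lowest located minimum at ωB97M-V/def2-TZVP//B3LYP-D3(BJ)/def2-SVP in the gas phase. With the other standard state it is a barrier of 45.1 kcal/mol in free energy (low modes after Grimme, 1 M) above the reactant at its lowest located minimum at ωB97M-V/def2-TZVP//B3LYP-D3(BJ)/def2-SVP in the gas phase.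

Next, other levels on the same geometries: keeping the structures of the saddle point and of the minima on both sides as B3LYP-D3(BJ)/def2-SVP gave them, the barrier in electronic energy above the reactant at its lowest located minimum in the gas phase is 40.4 kcal/mol at B3LYP-D3(BJ)/def2-SVP, 43.8 kcal/mol at M06-2X/def2-TZVP, 41.0 kcal/mol at PBE0-D3(BJ)/def2-TZVP, 47.2 kcal/mol at ωB97X-D/def2-SVP and 45.6 kcal/mol at ωB97M-V/def2-TZVP. Against the geometry's own level, in electronic energy in the gas phase, the change from B3LYP-D3(BJ)/def2-SVP to M06-2X/def2-TZVP//B3LYP-D3(BJ)/def2-SVP raises the barrier, counted from the reactant at its lowest located minimum, by 3.3 kcal/mol. Likewise, in electronic energy in the gas phase, the change from B3LYP-D3(BJ)/def2-SVP to PBE0-D3(BJ)/def2-TZVP//B3LYP-D3(BJ)/def2-SVP moves the barrier, counted from the reactant at its lowest located minimum, by 0.6 kcal/mol, which counts as about the same. And in electronic energy in the gas phase, the change from B3LYP-D3(BJ)/def2-SVP to ωB97X-D/def2-SVP//B3LYP-D3(BJ)/def2-SVP raises the barrier, counted from the reactant at its lowest located minimum, by 6.8 kcal/mol.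

Solvent models come at the end. For acetonitrile, going from the gas phase to the SMD (solvation model based on density) continuum model of acetonitrile at B3LYP-D3(BJ)/def2-SVP, in electronic energy, moves the barrier, counted from the reactant at its lowest located minimum, by 0.4 kcal/mol, which counts as about the same. For toluene, going from the gas phase to the SMD (solvation model based on density) continuum model of toluene at B3LYP-D3(BJ)/def2-SVP, in electronic energy, moves the barrier, counted from the reactant at its lowest located minimum, by 0.1 kcal/mol, which counts as about the same.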